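Let us put the first reaction on the board: `Fc1cc(F)cc([CH2:4][OH:5])c1.C[N:7]=[CH2:1]>>Fc1cc(F)cc([CH:4]=[O:5])c1.C[NH:7][CH3:1]`. On the left, C4 carries O5, H4 and a 3,5-difluorophenyl ring, and O5 carries H5. The partner `C[N:7]=[CH2:1]` has a methyl group on N7, and C1 is a methylene end. Now we swap one thing. The second alcohol is `COC(OC)[CH2:4][OH:5]`, where C4 carries a dimethoxymethyl group in place of the ring, and the partner stays as drawn. The varied group sits directly on a reacting atom: C4 is the carbon that gives up H4. Reading the drawing across the arrow, H4-C1 forms and H5-N7 forms, while H4-C4 breaks and O5-H5 breaks. C4-O5 rises to a double bond and C1-N7 drops to a single bond.

Before any numbers, we can follow a forecaster who saw only these drawings. The forecaster reasoned that the barrier would depend on how well the group on C4 tolerates electron depletion there. It reasoned that the aryl ring would share its pi system with C4 and weaken the bond to H4. It expected the two fluorines to blunt this benefit somewhat. For the dimethoxymethyl group it expected no pi system to share and a pull of electron density away from C4. It also thought that branching next to C4 would get in the way of C1 reaching H4. It argued that a contact between the oxygens of the group and H5 would lower the reactant more than the transition state. The forecaster concluded that the 3,5-difluorophenyl member should have the lower barrier, and it guessed a definite size for the gap.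

Energies are given in electronic energy at ωB97M-V/def2-TZVP//B3LYP-D3(BJ)/def2-SVP in the gas phase and a barrier is counted from the separated molecules, unless something else is named. The blind forecast that the 3,5-difluorophenyl member would have the lower barrier holds: the barrier in electronic energy above the separated molecules at ωB97M-V/def2-TZVP//B3LYP-D3(BJ)/def2-SVP in the gas phase for the dimethoxymethyl member, 29.1 kcal/mol, is higher than that for the 3,5-difluorophenyl member, 26.2 kcal/mol. On the size of the gap, the blind forecast of 3.0 kcal/mol for the gap by which the 3,5-difluorophenyl member would lie below the other, both barriers taken in electronic energy above the separated molecules at ωB97M-V/def2-TZVP//B3LYP-D3(BJ)/def2-SVP in the gas phase, came out 0.1 kcal/mol too large, which counts as a hit. For the pair as a whole, the barrier in electronic energy above the separated molecules at ωB97M-V/def2-TZVP//B3LYP-D3(BJ)/def2-SVP in the gas phase of the dimethoxymethyl member lies 2.9 kcal/mol above that of the 3,5-difluorophenyl member.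

What do the two saddle points look like? The bond orders are of Wiberg's kind, in the IAO basis, at B3LYP-D3(BJ)/def2-SVP. The group stands on C4. The bond to ask about is H4-C4, with H4-C1 as the other bond at H4. At the transition state of the 3,5-difluorophenyl member, H4-C4 and H4-C1 are about equally far along, and at the transition state of the dimethoxymethyl member, H4-C4 and H4-C1 are about equally far along. How does H4-C4 compare with the new bond at the nitrogen? At the transition state of the 3,5-difluorophenyl member, H4-C4 is less advanced than H5-N7, and H5-N7 is further along than H4-C4 at the transition state of the dimethoxymethyl member. Then come the two bonds at H5. At the transition state of the 3,5-difluorophenyl member, O5-H5 and H5-N7 are about equally far along, and O5-H5 and H5-N7 are about equally far along at the transition state of the dimethoxymethyl member. We set O5-H5 against H4-C4: at the transition state of the 3,5-difluorophenyl member, O5-H5 is further along than H4-C4, and at the transition state of the dimethoxymethyl member, O5-H5 is further along than H4-C4.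

What about all four bonds at once? The two members are about the same in the mean share of their change in bond order that the four forming and breaking bonds have made, the share of its change in bond order that H4-C1 has made, the share of its change in bond order that H5-N7 has made, the share of its change in bond order that H4-C4 has made, the share of its change in bond order that O5-H5 has made and the synchronicity, all at the transition state. The transition state is central in both members.

Where does the step end? On the right of the arrow stand `O=Cc1cc(F)cc(F)c1` or `COC(C=O)OC`, each with `CNC`. The reaction energy in electronic energy between the separate, relaxed molecules of the two sides at ωB97M-V/def2-TZVP//B3LYP-D3(BJ)/def2-SVP in the gas phase for the 3,5-difluorophenyl member, -8.7 kcal/mol, is lower than that for the dimethoxymethyl member, -2.3 kcal/mol.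

And what about the two barriers at the geometry's own level? The barrier in electronic energy above the separated molecules at B3LYP-D3(BJ)/def2-SVP in the gas phase for the dimethoxymethyl member, 18.2 kcal/mol, is higher than that for the 3,5-difluorophenyl member, 15.4 kcal/mol.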